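`C/[CH:4]=[CH:5]/[CH:8]=[CH2:9].O=C/[CH:6]=[CH:7]/C(F)(F)F>>C[C@@H:4]1[CH:5]=[CH:8][CH2:9][C@@H:6](C=O)[C@@H:7]1C(F)(F)F`

`CO/[CH:4]=[CH:5]/[CH:8]=[CH2:9].O=C/[CH:6]=[CH:7]/C(F)(F)F>>CO[C@@H:4]1[CH:5]=[CH:8][CH2:9][C@@H:6](C=O)[C@@H:7]1C(F)(F)F`

Taken from left to right as drawn, the one reaction is a Diels-Alder reaction and so is the other.

The single change between the two structures is the group on C4: the methyl member has a methyl group there, the methoxy member a methoxy group, attached through its oxygen. On the left-hand side of each reaction stand two separate molecules: a diene, the chain C4, C5, C8, C9 with a double bond at each of its two ends, and a dienophile, whose double bond C6-C7 bears a formyl group on C6 and a trifluoromethyl group on C7. On the right-hand side stands one molecule, built on a six-membered carbon ring. The bond changes are the same in both members. The right-hand side has the new bond C9-C6 and the new bond C4-C7, which the left-hand side lacks. C5-C4 drops to a single bond, C9-C8 drops to a single bond, and C6-C7 drops to a single bond; C8-C5 rises to a double bond. The changed group sits directly on an atom whose bonds change. On the left-hand side, C4 is the end of the diene that bears it, a carbon of the double bond C5-C4. On the right-hand side, C4 is a ring carbon bonded to C5 and C7, and the group stands on it there.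

One definition serves both members: right-hand side less left-hand side, taken between the separate, relaxed molecules of the two sides; the structures of reactants and products were optimised once, at B3LYP-D3(BJ)/def2-SVP, and both levels use them; gas phase and electronic energy are common to the four reaction energies; which member has the lower, that is the more negative, reaction energy is said only for differences above 1.0 kcal/mol.

At B3LYP-D3(BJ)/def2-SVP the reaction energy of the methyl member is -45.6 kcal/mol and that of the methoxy member -41.2 kcal/mol; the difference comes to 4.4 kcal/mol, and the lower value belongs to the methyl member.

Taken at B3LYP-D3(BJ)/def2-TZVP, the reaction energy is -35.1 kcal/mol in the methyl member's case and -30.8 kcal/mol in the methoxy member's; the difference comes to 4.3 kcal/mol, and the lower value belongs to the methyl member.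

The difference, the methoxy member's reaction energy less the methyl member's, is itself a reaction energy: that of a formal exchange, the methoxy member's reaction run forwards and the methyl member's run backwards.

The shifts from B3LYP-D3(BJ)/def2-SVP to B3LYP-D3(BJ)/def2-TZVP are +10.5 kcal/mol (the methyl member) and +10.4 kcal/mol (the methoxy member); the difference between the two changes by 0.1 kcal/mol, from +4.4 kcal/mol to +4.3 kcal/mol.

For 3,580 pairs from 3,825 reactions of the class, the median sizes are 7.7 kcal/mol for the shift of a reaction energy and 0.4 kcal/mol for the change of a difference; in eight pairs out of ten the change stays at 0.9 kcal/mol or less; a lower member is named at B3LYP-D3(BJ)/def2-SVP in 2,304 pairs; at B3LYP-D3(BJ)/def2-TZVP that member stays lower in 2,049, gives way in 27, and the call is too close in 228; this pair is part of that count.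

Looking ahead to the next pair of this class, carry the difference at B3LYP-D3(BJ)/def2-SVP over unchanged; eight times out of ten the difference at B3LYP-D3(BJ)/def2-TZVP lies within 0.9 kcal/mol of that; the lower member stays the lower in 2,049 of 2,304 pairs that can be ranked; single reaction energies are shifted at least twice as much, 7.7 kcal/mol against 0.4 kcal/mol in the median; what is measured is the change of level, not the error of either level.

This pair: a change of 0.1 kcal/mol in the difference, within the 0.9 kcal/mol that covers eight pairs in ten; and the methyl member keeps the lower reaction energy from B3LYP-D3(BJ)/def2-SVP to B3LYP-D3(BJ)/def2-TZVP.

How often such an estimate holds was counted on some computed cases of the class; for further cases it may hold less often.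

B3LYP-D3(BJ)/def2-TZVP puts the reaction energies too high: on the same geometries ωB97M-V/def2-TZVP gives -46.3 kcal/mol for the methyl member and -42.3 kcal/mol for the methoxy member.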